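The path starts at its reactant end, before any bond has started to change, and the step runs as drawn: `CC(C)(C)[C:6](=[O:9])[SiH3:3]>>CC(C)(C)[C:6][O:9][SiH3:3]`.

As drawn, from left to right, this step is a 1,2-shift of silicon from carbon to oxygen in an acylsilane.

What does the reactant hold at its reacting atoms? The reactant is `CC(C)(C)[C:6](=[O:9])[SiH3:3]`, and C6 is its carbonyl carbon. C6 has three neighbours: O9, joined to it by a double bond; Si3; and the quaternary carbon of a tert-butyl group, which carries three methyl groups. No hydrogen sits on C6. Si3 bears three hydrogens, and its fourth bond goes to C6. O9 has C6 as its one neighbour. Si3 and O9 are both attached to C6, and no bond joins them to each other.

What stands at the other end? The product is `CC(C)(C)[C:6][O:9][SiH3:3]`, built from the same atoms in another order. Its chain runs from the tert-butyl group through C6 and O9 to Si3. O9 now stands between C6 and Si3, with a single bond to each. C6 has two neighbours, the quaternary carbon and O9, and is drawn as a carbene carbon. Si3 still bears its three hydrogens.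

Which bonds change between these two structures? Si3-O9 forms. Si3-C6 breaks. C6-O9 drops to a single bond. So one bond forms and one breaks, and a third changes its order, all in the same step and all among the three atoms C6, O9 and Si3. The bond from C6 to the tert-butyl group is drawn alike on both sides, and so are the three silicon-hydrogen bonds.

What happens to the bond count at each reacting atom, with a double bond counted as two? At C6 it goes from four to two. At O9 it stays at two, as a double bond gives way to two single bonds. At Si3 it stays at four, with one partner exchanged for another.

What else is there at the reacting atoms? The tert-butyl group on C6 is the one carbon group on any of them, and it stays on C6 from end to end. The substituents on Si3 are hydrogens alone, and O9 bears no substituent in the reactant. Neither structure is drawn with a formal charge.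

At B3LYP-D3(BJ)/def2-SVP in the gas phase: electronic energies, counted from the minimum at the reactant end of the path; a bond's progress is the share made of its change in Wiberg bond order between the path's two ends. This step's barrier is 37.7 kcal/mol and its reaction energy +35.9 kcal/mol. At the saddle point Si3-O9 measures 1.80 Å (bond order 0.49) and Si3-C6 measures 2.10 Å (bond order 0.43).

On the mean the two forming and breaking bonds have come 64% of their way at the saddle point; the 50 steps of its class computed alike show a median of 56%, eight of ten between 50% and 62%: this step lies over the upper end of that span. Up to a reaction energy of +32.5 kcal/mol, their median, these steps make up the less uphill half, with saddle points at a median of 51%; the other half at 58%: in this class the bonds have come less far at the saddle points of the less uphill steps; this step is of the more uphill half. Three classes, computed alike and ordered by their median reaction energies, each with that median and, behind it, the median of how far the bonds have come at its saddle points: a 1,3-dipolar cycloaddition of a sulfine (a thiocarbonyl oxide) to an alkyne, 633 steps: -56.9 kcal/mol, 30%; a six-electron ring closure of a dienylketene to a cyclohexa-2,4-dienone, 118 steps: -28.6 kcal/mol, 27%; this step's class, 50 steps: +32.5 kcal/mol, 56%. In this step's class the bonds have come within 6 points of the class's median in eight of ten or more of the steps: so much to allow for on a next step of the class; less far the less uphill that next step is. With the geometries unchanged, a better level, ωB97M-V/def2-TZVP, gives this step a barrier of 30.2 kcal/mol and a reaction energy of +28.9 kcal/mol. At ωB97M-V/def2-TZVP the median reaction energy for this step's class would be about +26 kcal/mol in place of +32.5 kcal/mol. At ωB97M-V/def2-TZVP the median reaction energy for the 1,3-dipolar cycloaddition of a sulfine to an alkyne would be about -49 kcal/mol in place of -56.9 kcal/mol.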